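The forecaster could see the drawn structures, the bonds that change, the level of theory and the medium. It could see no number of the calculation.

What was drawn? The reaction is `COc1cc(/C=C/n2cc(nn2)/C=C/c2ccc(O)cc2)[cH:8][cH:3][c:9]1O.[CH3:5]>>c1(/C=C/c2cn(/C=C/C3[CH:8][C@@H:3]([C:9](O)=C(OC)C=3)[CH3:5])nn2)ccc(O)cc1`. What happens here is an attack of a small carbon radical on a carbon of a six-membered aromatic ring.

Which atoms take part? C5 is the carbon of the methyl radical. C3 is a ring carbon of the substrate that carries a hydrogen. Its ring neighbours are C8, which also carries a hydrogen, and C9, which bears the hydroxyl group. The one bond drawn as new is C3-C5. In the product C3 carries the methyl group and its hydrogen, C8 is drawn as the radical centre, and the six-membered ring is no longer drawn as aromatic.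

What did the forecaster make of these structures? The forecaster reasoned that the new carbon-carbon bond would make the step clearly exothermic. It expected the lost aromatic stabilisation to be paid for early, so that a barrier should remain. The forecaster judged that the hydroxyl group on C9 would give the adduct some stabilisation. The forecaster thought attack at C3 would be only slightly easier than attack on plain benzene. The forecaster pictured the methyl radical as nearly neutral in polarity, with no large polar help from the ring. It expected dispersion attraction from the large substrate to lower the electronic barrier slightly. The forecaster reasoned that an exothermic step should have an early transition state with a long forming bond. The forecaster concluded with one figure for the barrier and one for C3-C5 at the saddle point.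

Now the calculation. The scale is gas-phase electronic energy, from the isolated molecules. Both geometries and energies come from a neural network potential named OrbMol v2.

How far apart are the two reacting carbons at the saddle point? The computed structure has C3-C5 measuring 2.17 Å in the transition state. The forecast of 2.27 Å for C3-C5 lay 0.10 Å too long. The new bond itself comes to a C3-C5 distance of 1.54 Å at the end of the path.

What happens to the ring bonds at C3? On the side of C8, the computed geometries show C8-C3 of length 1.39 Å in the path's first minimum, a C8-C3 distance of 1.41 Å at the saddle and a C8-C3 distance of 1.50 Å at the path's end. On the side of C9, they show C3-C9 measuring 1.38 Å at the path's reactant end, a C3-C9 distance of 1.41 Å at the transition state and a C3-C9 distance of 1.49 Å at the path's product end.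

What does the step return in energy? The balance of the step is a reaction energy of -15.0 kcal/mol between the isolated, relaxed molecules of the two sides.

How high is the climb? The addition of the methyl radical to the substrate has a barrier of 9.4 kcal/mol. The blind guess of 7.0 kcal/mol for the barrier came out 2.4 kcal/mol too low. The path was followed from one starting conformer. The potential approximates ωB97M-V in def2-TZVPD. The energy of the separated reactants was raised by four tenths of a kcal/mol, to agree with DFT on like steps.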